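`[CH:7]#[N+:3][O-:8].CC/[CH:1]=[CH:6]/C=O`

At the saddle point the reacting atoms C1, C7, N3, O8 and C6 form a ring of five atoms, and every bond that changes lies in that ring. The reaction is `[CH:7]#[N+:3][O-:8].CC/[CH:1]=[CH:6]/C=O>>CC[C@@H:1]1[CH:7]=[N:3][O:8][C@H:6]1C=O`. One reactant, `[CH:7]#[N+:3][O-:8]`, is a chain of three heavy atoms: C7 carries a hydrogen and is drawn with a triple bond to N3, N3 bears the formal positive charge, and O8 bears the formal negative charge. The other reactant, `CC/[CH:1]=[CH:6]/C=O`, holds a carbon-carbon double bond between C1 and C6; C1 carries the ethyl group and C6 carries the aldehyde group. The aldehyde-bearing reactant takes the s-cis shape at the saddle point.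

Two bonds form. C7-C1 is a new bond between the carbon end of the three-atom chain and the ethyl-bearing carbon. O8-C6 is a new bond between the oxygen end and the aldehyde-bearing carbon. Within the chain, C7-N3 drops to a double bond as drawn. Within the alkene, C1-C6 drops to a single bond. The product `CC[C@@H:1]1[CH:7]=[N:3][O:8][C@H:6]1C=O` therefore contains a heterocycle in which C1 and C6 are both stereocentres, with the ethyl and aldehyde groups on adjacent ring carbons.

The structures give the connectivity and leave the energies open. How high does the saddle point lie above the two reactants? How much energy separates the product from them? By how much does each answer depend on the level at which the energy is evaluated? The stationary points were optimised once, and every other level enters as a single point on those structures. For the convention of what comes next, the level is B3LYP-D3(BJ)/def2-SVP in the gas phase and the energies are given in electronic energy, unless something else is named; a barrier is counted from the separated molecules.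

At the geometry's own level the calculation gives a barrier of 9.3 kcal/mol in electronic energy above the separated molecules at B3LYP-D3(BJ)/def2-SVP in the gas phase. Taking the other levels in turn, the single points yield a barrier of 9.3 kcal/mol in electronic energy above the separated molecules at PBE0-D3(BJ)/def2-SVP//B3LYP-D3(BJ)/def2-SVP in the gas phase. With the same name of functional and the other basis set comes a barrier of 11.7 kcal/mol in electronic energy above the separated molecules at PBE0-D3(BJ)/def2-TZVP//B3LYP-D3(BJ)/def2-SVP in the gas phase. Next stands a barrier of 16.9 kcal/mol in electronic energy above the separated molecules at M06-2X/def2-TZVP//B3LYP-D3(BJ)/def2-SVP in the gas phase. The list closes with a barrier of 14.5 kcal/mol in electronic energy above the separated molecules at ωB97M-V/def2-TZVP//B3LYP-D3(BJ)/def2-SVP in the gas phase.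

The reaction energies are taken in the same sequence. Ring formation has a reaction energy of -36.8 kcal/mol in electronic energy between the separate, relaxed molecules of the two sides at B3LYP-D3(BJ)/def2-SVP in the gas phase. The single points then give a reaction energy of -43.5 kcal/mol in electronic energy between the separate, relaxed molecules of the two sides at PBE0-D3(BJ)/def2-SVP//B3LYP-D3(BJ)/def2-SVP in the gas phase and a reaction energy of -41.3 kcal/mol in electronic energy between the separate, relaxed molecules of the two sides at PBE0-D3(BJ)/def2-TZVP//B3LYP-D3(BJ)/def2-SVP in the gas phase. The remaining two levels give a reaction energy of -40.8 kcal/mol in electronic energy between the separate, relaxed molecules of the two sides at M06-2X/def2-TZVP//B3LYP-D3(BJ)/def2-SVP in the gas phase and a reaction energy of -44.2 kcal/mol in electronic energy between the separate, relaxed molecules of the two sides at ωB97M-V/def2-TZVP//B3LYP-D3(BJ)/def2-SVP in the gas phase.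

The shifts of the barrier come now, level by level. Set against B3LYP-D3(BJ)/def2-SVP, PBE0-D3(BJ)/def2-SVP//B3LYP-D3(BJ)/def2-SVP moves the barrier, counted from the separated molecules, by 0.0 kcal/mol, which counts as about the same, both in electronic energy in the gas phase. Set against B3LYP-D3(BJ)/def2-SVP, PBE0-D3(BJ)/def2-TZVP//B3LYP-D3(BJ)/def2-SVP raises the barrier, counted from the separated molecules, by 2.4 kcal/mol, both in electronic energy in the gas phase. Set against B3LYP-D3(BJ)/def2-SVP, M06-2X/def2-TZVP//B3LYP-D3(BJ)/def2-SVP raises the barrier, counted from the separated molecules, by 7.6 kcal/mol, both in electronic energy in the gas phase. Set against B3LYP-D3(BJ)/def2-SVP, ωB97M-V/def2-TZVP//B3LYP-D3(BJ)/def2-SVP raises the barrier, counted from the separated molecules, by 5.2 kcal/mol, both in electronic energy in the gas phase.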